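In `C[C:7]([CH3:5])=[CH:4][CH-:1][N+:3]#[C:8]C(F)F>>C[C:7](=[CH2:5])/[CH:4]=[CH:1]\[N:3]=[CH:8]\C(F)F`, a difluoromethyl group sits on C8, and C7 carries two methyl groups, one of them the labelled C5 with its hydrogen H5. C7 is doubly bonded to C4, which bears one hydrogen and is joined to C1. C1 bears one hydrogen and the formal negative charge; its neighbour N3 bears the formal positive charge and stands in a triple bond to C8.

As drawn, from left to right, this step is a [1,6] shift of hydrogen from a methyl group, cis to the dipole on the far carbon of the vinyl group, to the nitrile carbon of a C-vinyl nitrile ylide, giving a 2-azatriene.

Which bonds to hydrogen change? H5 passes from C5 to C8: the H5-C5 bond breaks and the H5-C8 bond forms.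

What becomes of the bonds between those two carbons? C5-C7 rises to a double bond, C7-C4 drops to a single bond, and C4-C1 rises to a double bond. The link between N3 and C8 is drawn double in the product, which carries no formal charge.

What sits at the reacting carbons in the product? C8 holds the former H5 and the difluoromethyl group, and C5 is the methylene end of a double bond to C7.

The structures are the gas-phase ones throughout, and a solvent model is laid on them in single-point calculations; each barrier stands above the reactant at its lowest located minimum; barriers are told in electronic energy, at B3LYP-D3(BJ)/def2-SVP.

In the gas phase this step's barrier is 13.1 kcal/mol; in a conductor-like polarizable continuum model of acetonitrile it is 15.1 kcal/mol; that makes a shift of +2.0 kcal/mol.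

With 166 steps of this class counted, the shift of the barrier has +1.2 kcal/mol as its median and +0.8 kcal/mol to +1.5 kcal/mol as the span of eight in ten; this step belongs to those counted and lies above that span.

Should a further step of the class come up, its barrier in the gas phase plus 1.2 kcal/mol stands for the one in the conductor-like model of acetonitrile, plus or minus 0.4 kcal/mol, the farthest that the span runs from its median; the margin tells how well the one medium's barrier can stand in for the other's, nothing on the continuum model's accuracy.

With this step's own numbers the rule reads 13.1 kcal/mol plus 1.2 kcal/mol, or 14.3 kcal/mol; the barrier computed in the conductor-like model of acetonitrile is 15.1 kcal/mol; the two lie 0.8 kcal/mol apart, outside the margin; with nothing added the gap would be 2.0 kcal/mol.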